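Start with the groups that sit on and next to the reacting atoms in `C[C@@H:2]([CH3:8])[Se@@:5](c1ccc(C(F)(F)F)cc1)=[O:3]>>C[CH:2]=[CH2:8].FC(F)(F)c1ccc([Se:5][OH:3])cc1`. As drawn, from left to right, this step is a selenoxide syn elimination. What does Se5 carry on the left? You find three partners: the oxygen O3, the carbon C2 and an aromatic ring, and that ring bears a trifluoromethyl group at the position opposite selenium. Now the neighbouring carbon. What does C2 carry? It holds one hydrogen, an unlabelled methyl group and C8, and C8 is itself a methyl carbon, so C2 is the central carbon of an isopropyl group. The two methyl groups are drawn alike, and the labels pick out C8 as the reacting one. Of the three hydrogens on C8, call the one that moves H8. And O3? In the reactant it is bonded to selenium alone.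

Which bonds change? Read the labels on both sides. The C2-Se5 bond breaks, so the isopropyl group parts from selenium. The H8-C8 bond breaks as well. The H8-O3 bond forms. The C8-C2 bond rises to a double bond, and the Se5-O3 bond drops to a single bond. How many molecules do you count on the right? Two, from one on the left. One is propene, where C2 keeps its hydrogen and the unlabelled methyl group and C8 bears two hydrogens. The other is an aromatic selenium compound, where Se5 holds the ring with its trifluoromethyl group and the hydroxyl oxygen O3.

Counted from the reactant at its lowest located minimum; in this class one molecule passes through the saddle point; all at B3LYP-D3(BJ)/def2-SVP in the gas phase, the geometries and harmonic frequencies too. The energy that vibrations keep at absolute zero, the zero-point energy, differs between starting point and saddle point: that difference is added. This reaction's barrier: 17.1 kcal/mol in electronic energy, 13.8 kcal/mol with zero-point energy; the correction is -3.3 kcal/mol. 69 reactions of the class are counted: their median correction is -3.6 kcal/mol, and four of five run from -3.9 kcal/mol to -3.3 kcal/mol. What to try on a further reaction of the class: take off 3.6 kcal/mol, allow a margin of 0.3 kcal/mol; at least four cases in five stayed inside that. For this reaction the median correction gives 13.5 kcal/mol, the computed barrier 13.8 kcal/mol: a gap of 0.3 kcal/mol, inside the margin.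

How often such an estimate holds was counted on some computed cases of the class; for further cases it may hold less often.

On the same geometries the more reliable ωB97M-V/def2-TZVP gives this step an electronic barrier of 25.4 kcal/mol.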